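Groups on the reacting atoms, straight from the drawing: `COc1cc(C2=Nn3c(nnc3-c3ccccc3O)SC2)[cH:7][cH:5][c:9]1OC.F[C:3](F)F>>COC1=[C:9](OC)[C@H:5]([C:3](F)(F)F)[CH:7]C(C2=Nn3c(nnc3-c3ccccc3O)SC2)=C1`. C5 is a ring carbon of the dimethoxyaryl ring and carries one hydrogen. C9, bonded to C5, carries a methoxy group, and the ring carbon on the other side of C9 carries the second methoxy group. C7, also bonded to C5, carries one hydrogen, and its other ring neighbour carries the fused heterocycle, the one with the sulfur and the hydroxyphenyl group. The incoming partner, the trifluoromethyl radical, is C3 with three fluorines and an unpaired electron.

The drawing shows an addition of a small carbon radical to a carbon of a six-membered aromatic ring.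

As drawn, one bond forms, C5-C3, and none breaks. In the product C5 carries hydrogen, C3, C7 and C9, all by single bonds, so C5-C7 and C9-C5 each drop to a single bond. The unpaired electron is drawn on C7, and a double bond is drawn between C9 and its methoxy-bearing ring neighbour. The six-membered ring stays closed.

Open points for later me: how long is C5-C3 at the transition state? How much have the two ring bonds at C5 stretched there compared with the reactant? How high is the barrier, and is the product side above or below the reactants?

The forming bond stands with C5-C3 measuring 2.15 Å at the transition state; for scale, the calculation has C5-C3 measuring 1.54 Å at the product end of the path. The two ring bonds at C5 show C5-C7 measuring 1.39 Å at the reactant end of the path and C9-C5 measuring 1.38 Å at the reactant end of the path. The same pair shows C5-C7 measuring 1.43 Å at the transition state and C9-C5 measuring 1.41 Å at the transition state. Then come C5-C7 measuring 1.50 Å at the product end of the path and C9-C5 measuring 1.50 Å at the product end of the path.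

Now the energies: the zero is the separated molecules, the scale gas-phase free energy (298 K, 1 atm, low modes after Grimme), save where noted. The source of geometries and energies is the neural network potential OrbMol v2. Joining C3 to C5 costs a barrier of 15.5 kcal/mol. On the product side stands a reaction energy that comes to -5.9 kcal/mol between the separate, relaxed molecules of the two sides. Only one starting conformer was followed. The potential's training target was ωB97M-V/def2-TZVPD, which it reproduces approximately. The energy of the separated reactants was raised by four tenths of a kcal/mol, a correction fitted to DFT on steps of this kind.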